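The acetoxy member: `CC(=O)O[C@:6]1(C)[CH2:7][CH:4]=[N:3]1>>CC(=O)O/[C:6](C)=[N:3]/[CH:4]=[CH2:7]`. The nitro member: `C[C@:6]1([N+](=O)[O-])[CH2:7][CH:4]=[N:3]1>>C/[C:6]([N+](=O)[O-])=[N:3]\[CH:4]=[CH2:7]`. The pair shown is made of two reactions of a single class: from left to right as drawn, a four-electron ring opening of a 1-azetine each time.

Same in both the acetoxy member and the nitro member: the left-hand side is a ring of four atoms, C6, C7, C4 and N3, with a double bond between C4 and N3. C6 is the ring carbon that carries a methyl group and the varied group. The right-hand side is an open chain running C7, C4, N3, C6, with C7 as a methylene end. Told once for both: C7-C6 breaks, and the ring is gone. C7-C4 rises to a double bond. N3-C6 rises to a double bond. C4-N3 drops to a single bond. The one group changed is the acetoxy group, bonded through oxygen, in the acetoxy member, and the nitro group, bonded through nitrogen, in the nitro member. On both sides it sits on C6, directly on an atom whose bonds change.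

Both reaction energies are defined alike: the difference between the reactant and the product, each at its lowest located minimum, with the left-hand side subtracted; the same structures, those optimised in the gas phase, are used in both media; a difference of 1.0 kcal/mol or less is too close to call; above that, the lower reaction energy is the more negative or less positive one; the level B3LYP-D3(BJ)/def2-SVP and electronic energy are common to the four reaction energies. For the reaction energy in the gas phase the calculation returns -10.4 kcal/mol for the acetoxy member and -7.6 kcal/mol for the nitro member; the acetoxy member's reaction energy is the lower of the two, by 2.8 kcal/mol. The reaction energies in a conductor-like polarizable continuum model of toluene are -10.2 kcal/mol (the acetoxy member) and -7.7 kcal/mol (the nitro member); the acetoxy member's reaction energy is the lower of the two, by 2.5 kcal/mol. The difference, the nitro member's reaction energy less the acetoxy member's, is what a formal exchange would cost or give: the nitro member's reaction forwards together with the acetoxy member's backwards. The acetoxy member's reaction energy shifts by +0.2 kcal/mol between the gas phase and the conductor-like model of toluene; the nitro member's shifts by -0.1 kcal/mol; that takes the difference from +2.8 kcal/mol to +2.5 kcal/mol: a change of 0.3 kcal/mol. From 264 reactions of this class 313 pairs were formed and counted: this change of medium shifts a reaction energy by 0.5 kcal/mol and the difference within a pair by 0.2 kcal/mol, median sizes; in eight pairs out of ten the difference changes by at most 0.5 kcal/mol; for the 232 pairs that can be ranked in the gas phase, the ranking in the conductor-like model of toluene is the same in 225, reversed in none and too close to call in 7; that count includes this pair. If the pair is a new one of this class, no correction is applied: the difference in the gas phase is taken over in the conductor-like model of toluene, and eight times out of ten that misses by 0.5 kcal/mol or less; the lower member stays the lower in 225 of 232 pairs that can be ranked; for a single reaction energy the median shift is 0.5 kcal/mol, two times the difference's 0.2 kcal/mol or more; whether the continuum model is right in itself, these counts do not say. The rule, applied to this pair, misses by 0.3 kcal/mol, within the 0.5 kcal/mol allowed; the acetoxy member stays the lower member, in the gas phase and in the conductor-like model of toluene.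

How often such an estimate holds was counted on some computed cases of the class; for further cases it may hold less often.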